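Which bonds have to be made and broken in `Clc1ccc([C:5]2=[CH:6][CH2:3][CH:9]=[CH:4][CH2:8]2)cc1>>Clc1ccc(-[c:5]2[cH:6][cH:3][cH:9][cH:4][cH:8]2)cc1.[H][H]`, and what barrier does the calculation give for this step?

As drawn, from left to right, this step is a loss of dihydrogen from a cyclohexa-1,4-diene to an arene.

One bond has to be made, H3-H8, and two have to be broken, H3-C3 and C8-H8. The reactant holds a six-membered ring of the carbons C5, C6, C3, C9, C4 and C8, with double bonds at C6-C5 and C4-C9. C3 and C8 are the two methylene carbons of this ring, and they stand opposite each other. C3 is bonded to C6 and C9, and C8 is bonded to C5 and C4. C5 carries the para-chlorophenyl group, while C6, C9 and C4 each carry one hydrogen. H3 leaves C3 and H8 leaves C8, and each of these carbons ends with one hydrogen. The products are a chlorobiphenyl and dihydrogen. C3-C6, C3-C9, C5-C8 and C8-C4, single bonds in the reactant, gain double-bond character in the new arene ring, and C6-C5 and C4-C9 become bonds of that ring.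

The geometries are those optimised in the gas phase, and a solvent model enters by single-point energies on them; as its zero a barrier has the reactant at its lowest located minimum; the barriers told here are electronic energies, all at B3LYP-D3(BJ)/def2-SVP. The barrier of this step is 46.0 kcal/mol in the gas phase, 45.7 kcal/mol in a conductor-like polarizable continuum model of acetonitrile; the shift with the change of medium is -0.3 kcal/mol. In the class as counted, 117 steps, a median shift of -0.3 kcal/mol is found, and a span of -0.5 kcal/mol to -0.1 kcal/mol for eight of ten; this step is one of the counted; it lies within that span. Where a further step of this class comes in, to get the barrier in the conductor-like model of acetonitrile, take 0.3 kcal/mol off the one in the gas phase, the margin being 0.2 kcal/mol (so far does the span reach from its median); the margin speaks of the shift alone and leaves open whether the continuum model is right; the margin of this class is larger than half of its median shift (0.2 kcal/mol against 0.3 kcal/mol): in eight of ten counted steps the barrier shifts the same way, by -0.5 kcal/mol at one end and -0.1 kcal/mol at the other. Put to this step, the rule gives 46.0 kcal/mol less 0.3 kcal/mol, or 45.7 kcal/mol: to the tenth the barrier computed in the conductor-like model of acetonitrile; with nothing taken off the gap would be 0.3 kcal/mol.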